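`C[SiH2:9][CH2:2]/[CH:7]=[CH:6]/F`

A methyl group and two hydrogens sit on Si9, and a fluorine and a hydrogen sit on C6, in the starting allylsilane of `C[SiH2:9][CH2:2]/[CH:7]=[CH:6]/F>>C[SiH2:9][C@@H:6](F)[CH:7]=[CH2:2]`. In that reactant Si9 is bonded to the methylene carbon C2, and C2 to C7; C7 carries one hydrogen and is double-bonded to C6, and the fluorine on C6 stands trans to C2 across that double bond. Silicon migrates from one end of the three-carbon chain to the other: the Si9-C2 bond breaks and the Si9-C6 bond forms in the same step. C2-C7 rises to a double bond, and C7-C6 drops to a single bond. In the product, C6 is a stereocentre bearing silicon, fluorine, hydrogen and a vinyl group, and C2 is the terminal methylene end of that vinyl group.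

For this reaction's class there is a card (the numbers of one class's reactions, counted together), made from 51 reactions that we computed ourselves; as drawn, each is a 1,3-silyl shift of an allylsilane; these reactions all start from an allylsilane with an (E) group at position 3 and one methyl group and two hydrogens on silicon. Electronic energies throughout, at ωB97M-V/def2-TZVP//B3LYP-D3(BJ)/def2-SVP in the gas phase; barriers are measured from the minimum at the reactant end of the path. From 43.3 kcal/mol to 50.6 kcal/mol run the middle eight tenths of the card's barriers; the median of all is 47.5 kcal/mol. Tried on its own members, each left out in turn, the median of the others misses the calculated barrier by 2.5 kcal/mol on the mean; 53% of these estimates lie within two kcal/mol. Made without this reaction, the estimate is 47.4 kcal/mol. The calculation on this reaction itself puts the barrier at 52.0 kcal/mol. Of the card's barriers eight in ten fill a range, and this one lies over its upper end. The estimate came out 4.6 kcal/mol too low, a miss larger than the card's mean error of 2.5 kcal/mol. At the saddle point, Si9-C6: between 2.32 Å and 2.39 Å in eight of ten of the card's reactions, 2.36 Å by the card's estimate, 2.30 Å in the calculation; Si9-C2: between 2.34 Å and 2.46 Å in eight of ten of the card's reactions, 2.42 Å by the card's estimate, 2.36 Å in the calculation.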